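`F[C:9]1=[CH:4][CH:6]=[CH:3][C@H:2]1[SiH3:1]>>F[C:9]1([SiH3:1])[CH:4]=[CH:6][CH:3]=[CH:2]1`

`Clc1ccc([C:9]2=[CH:4][CH:6]=[CH:3][C@H:2]2[SiH3:1])cc1>>Clc1ccc([C:9]2([SiH3:1])[CH:2]=[CH:3][CH:6]=[CH:4]2)cc1`

The pair shown is made of two reactions of a single class: from left to right as drawn, a [1,5]-sigmatropic shift of a silyl group around a cyclopentadiene ring each time.

The fluoro member and the 4-chlorophenyl member share one five-membered carbon ring, made of C2, C3, C6, C4 and C9, and one silyl group, with Si1 as its silicon atom. On the left-hand side of each member stands a cyclopentadiene whose ring carbon C2 carries the silyl group and one hydrogen; its ring neighbour C9 carries the group that differs between the members and no hydrogen. On the right-hand side stands an isomer in which C9 carries the silyl group as well as that group, and C2 carries one hydrogen alone. The bond that the right-hand side has and the left-hand side has not is Si1-C9; the bond that is gone is Si1-C2. In the ring, C2-C3 rises to a double bond and C4-C6 rises to a double bond, while C9-C4 drops to a single bond and C6-C3 drops to a single bond. The fluoro member has a fluorine atom on C9; the 4-chlorophenyl member has a 4-chlorophenyl group there, joined by one carbon of its benzene ring, with the chlorine atom on the ring carbon opposite that join. On both sides this group sits on an atom whose bonds change: on the left-hand side C9 stands next to C2, which holds the silyl group, and on the right-hand side the group shares C9 with the silyl group.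

Reactants and products keep their gas-phase structures, and the solvent model is applied to these in a single-point calculation; which member has the lower, that is the more negative, reaction energy is said only for differences above 1.0 kcal/mol; either member's reaction energy is a difference between the reactant and the product, each at its lowest located minimum: right-hand side less left-hand side; the four reaction energies are electronic energies, computed at B3LYP-D3(BJ)/def2-SVP.

Taken in the gas phase, the reaction energy is 9.3 kcal/mol in the fluoro member's case and 7.7 kcal/mol in the 4-chlorophenyl member's; the difference comes to 1.6 kcal/mol, and the lower value belongs to the 4-chlorophenyl member.

In a conductor-like polarizable continuum model of toluene the fluoro member shows a reaction energy of 9.2 kcal/mol, the 4-chlorophenyl member one of 7.8 kcal/mol: the 4-chlorophenyl member is lower in reaction energy by 1.4 kcal/mol.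

The 4-chlorophenyl member's reaction energy less the fluoro member's equals the energy of an exchange on paper, in which the 4-chlorophenyl member's reaction runs forwards and the fluoro member's backwards.

From the gas phase to the conductor-like model of toluene, -0.1 kcal/mol is the shift of the fluoro member's reaction energy and +0.1 kcal/mol that of the 4-chlorophenyl member's; the difference between the two changes by 0.2 kcal/mol, from -1.6 kcal/mol to -1.4 kcal/mol.

In this class, where 127 pairs of 106 reactions are counted, a reaction energy shifts by 0.1 kcal/mol in the median, a difference by 0.2 kcal/mol (sizes only); eight in ten differences change by 0.3 kcal/mol at most; 108 pairs can be ranked in the gas phase, and in the conductor-like model of toluene the ranking is unchanged in 105, reversed in none and lost, as too close, in 3; this pair is part of that count.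

On a further pair from this class, carry the difference in the gas phase over unchanged; eight times out of ten the difference in the conductor-like model of toluene lies within 0.3 kcal/mol of that; in 105 of the 108 ranked pairs the lower member stays the same; in this class one reaction energy alone shifts no more than a difference changes: 0.1 kcal/mol against 0.2 kcal/mol in the median; whether the continuum model is right in itself, these counts do not say.

Carried over unchanged, this pair's difference would be off by 0.2 kcal/mol, within the 0.3 kcal/mol allowed; the 4-chlorophenyl member stays the lower member, in the gas phase and in the conductor-like model of toluene.

How often such an estimate holds was counted on some computed cases of the class; for further cases it may hold less often.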